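Student: What happens to the sulfur and the oxygen in this molecule when it rearranges, and how high is the barrier?

Tutor: Let us take it slowly and start from the drawing: `C[S@@:1]([CH2:7][C:3](C1CCC1)=[CH2:4])=[O:2]>>C[S:1][O:2][CH2:4][C:3](C1CCC1)=[CH2:7]`. On the left, S1 carries three groups: a methyl group, the oxygen O2 and the methylene carbon C7. C7 is joined to C3, and C3 bears the cyclobutyl group. C3 is also double-bonded to the terminal methylene carbon C4. On the right, the methyl group is still on S1 and the cyclobutyl group is still on C3. What has altered is the way the chain is linked: S1 is singly bonded to O2, O2 is bonded to C4, C4 is bonded to C3, and C3 is double-bonded to C7, which is now the terminal methylene carbon.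

Now read the changes bond by bond. C4-O2 forms. C7-S1 breaks. C3-C7 rises to a double bond, C4-C3 drops to a single bond, and S1-O2 drops to a single bond. The atoms involved are S1, O2, C4, C3 and C7, and at the transition state they form a ring of five atoms.

The step drawn here, read from left to right, is a [2,3]-sigmatropic rearrangement of an allylic sulfoxide or selenoxide (the Mislow-Evans type).

That leaves what the drawing cannot tell us: the height of the climb, and where along the way its top stands. To talk about those, we need to fix what the numbers mean. What follows is electronic energy at B3LYP-D3(BJ)/def2-SVP in the gas phase wherever nothing else is named, with each barrier counted from the minimum at the reactant end of the path. Bond orders are Wiberg bond orders in the IAO basis.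

Put your finger on C4-O2 and C7-S1: at 50% of the stretch of the path in which the bonds change the electronic energy at B3LYP-D3(BJ)/def2-SVP in the gas phase is 13.8 kcal/mol above the minimum at the reactant end of the path, with C4-O2 at 2.18 Å (bond order 0.29), C7-S1 at 2.44 Å (0.39).

Where does the transition state lie? The transition state lies at 55% of the stretch of the path in which the bonds change.

How high is that saddle point? The calculation gives a barrier of 14.0 kcal/mol in electronic energy above the minimum at the reactant end of the path at B3LYP-D3(BJ)/def2-SVP in the gas phase. Beside it stands a barrier of 27.4 kcal/mol in electronic energy above the minimum at the reactant end of the path at ωB97M-V/def2-TZVP//B3LYP-D3(BJ)/def2-SVP in the gas phase.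

And how far have the bond changes come there? Judged by how far the bond changes have come at the transition state, 46% on average (under 40% early, over 60% late), the transition state is central; the per cent of the stretch says where it lies on the way, which is another measure.

The path runs in one stage.

Now stay with the same two bonds, C4-O2 and C7-S1: at 96% of the stretch of the path in which the bonds change the electronic energy at B3LYP-D3(BJ)/def2-SVP in the gas phase is 0.1 kcal/mol above the minimum at the reactant end of the path, with C4-O2 at 1.49 Å (bond order 0.88), C7-S1 at 2.82 Å (0.05).

At 96% of that stretch the path is not yet at its end: the energy there lies 9.5 kcal/mol above the minimum at the product end of the path. The computed step has a reaction energy in electronic energy between the minima at the two ends of the path at B3LYP-D3(BJ)/def2-SVP in the gas phase that comes to -9.4 kcal/mol. A basis as small as def2-SVP describes oxidised sulfur poorly. With the geometries unchanged, a better level, ωB97M-V/def2-TZVP, gives this step a reaction energy of +1.5 kcal/mol. By experiment, the equilibrium between an allylic sulfoxide and its sulfenate usually lies on the side of the sulfoxide.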